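Read from the drawing, `C[c:6]1[n:4][n:1][cH:2][n:7][n:8]1.CC(=O)N[CH:5]=[CH2:9]>>CC(=O)N[C@@H:5]1[C@:6]2(C)[N:4]=[N:1][C@@H:2]([N:7]=[N:8]2)[CH2:9]1` has a methyl group on C6 and a hydrogen on C2 of the six-membered ring, and an acetamide nitrogen on C5 next to the unsubstituted methylene end C9 of the vinyl group. As drawn, from left to right, this step is a Diels-Alder reaction of an azine with an alkene or allene. The left side holds two molecules. `C[c:6]1[n:4][n:1][cH:2][n:7][n:8]1` is a methyl tetrazine, a ring of four nitrogens and two carbons in which C6 and C2 are separated on each side by a pair of nitrogens. `[CH2:9]=[CH:5]NC(C)=O` is an acetamide whose nitrogen carries the vinyl group of C5 and C9. The right side holds one molecule, `CC(=O)N[C@H:5]1[CH2:9][C@H:2]2[N:1]=[N:4][C@:6]1(C)[N:8]=[N:7]2`, a bicyclic compound in which C6 and C2 are joined by three bridges of two atoms each: N4 and N1, N8 and N7, C5 and C9. Two new carbon-carbon bonds appear: C6-C5 forms, and C2-C9 forms. The carbon bearing the acetamide nitrogen is now bonded to the carbon bearing the methyl group, and the methylene carbon to the carbon bearing the hydrogen. C5-C9 drops to a single bond. In the former ring, C6-N4, C6-N8, N1-C2 and N7-C2 drop to single bonds, while N4-N1 and N8-N7 rise to double bonds. No bond breaks in the drawing. The product is drawn with a defined configuration at C5, C6 and C2.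

In this class two molecules become one; a single level serves throughout, B3LYP-D3(BJ)/def2-SVP in the gas phase, for geometries and harmonic frequencies too; each reaction energy is the difference between the separate, relaxed molecules of the two sides: what the product side has, less what the reactant side has. This step's reaction energy is -19.1 kcal/mol in electronic energy and -14.7 kcal/mol with zero-point energy: a correction of +4.4 kcal/mol. The correction is a change in zero-point energy, the energy that every vibration keeps even at absolute zero: two molecules end as one, so free motion has turned into further vibrations, and the product side holds more zero-point energy. Over 22,029 computed steps of every class in which two molecules become one (up to 28 non-hydrogen atoms), around a median of +4.5 kcal/mol, four in five of the corrections lie from +3.4 kcal/mol to +5.6 kcal/mol; without a class to go by, the estimate is the electronic reaction energy plus 4.5 kcal/mol, give or take 1.1 kcal/mol. That margin comes from the classes counted, most of them cycloadditions, and holds less often outside them. Within the class, over 586 counted steps, the correction has its median at +4.1 kcal/mol; +3.6 kcal/mol to +4.6 kcal/mol holds four of five; this step lies inside that range. The finer rule puts the reaction energy with zero-point energy of a further step of the class at its electronic reaction energy plus 4.1 kcal/mol, margin 0.5 kcal/mol (how far that range reaches from its median); the two margins come from how far the corrections scatter; the error of the level itself is in neither. The coarser rule, worked on this step, gives -14.6 kcal/mol where the calculation has -14.7 kcal/mol: 0.1 kcal/mol apart, inside the coarser rule's margin of 1.1 kcal/mol. With the class known, -19.1 kcal/mol plus 4.1 kcal/mol comes to -15.0 kcal/mol, which leaves 0.3 kcal/mol to the computed -14.7 kcal/mol, inside the class's margin of 0.5 kcal/mol; of the two the rule by the count of molecules lands nearer.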